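The reactant is the formate ester of a hydroxyacetamide: a primary amide whose carbonyl carbon carries a methylene group, which is joined through an ester oxygen to a formyl group. In the product the carbamoyl group sits on the former formyl oxygen, and the methylene carbon is drawn as a carbanion beside an oxonium oxygen.

`N[C:6](=O)[CH2:7]O[CH:9]=[O:2]>>N[C:6](=O)[O:2][CH:9]=[O+][CH2-:7]`

As drawn, C6-O2 forms and C6-C7 breaks.

The Wiberg bond orders (IAO basis, at B3LYP-D3(BJ)/def2-SVP) of the bonds that change, each at the reactant end of the path, at the transition state and at the product end: C6-O2 0.01, 0.63, 0.96; C6-C7 0.93, 0.21, 0.01; C9-O2 1.83, 1.24, 1.00. As drawn, the bond from C9 to the unlabelled ester oxygen also changes, rising from single to double.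

For the amide carbon's old bond to the methylene group and its new bond to the formyl oxygen, the bonds that form or break have come about equally far at the transition state: between 65% and 78% of their change in bond order. Over the bonds that form or break (C6-O2 and C6-C7), and not over those that only change their order, the synchronicity at the transition state comes to 0.91; at 1 all of them would have gone through the same share of their change in bond order.

Atom by atom, the IAO charge, at B3LYP-D3(BJ)/def2-SVP, in e at the reactant end of the path, the transition state, the product end: C7 -0.10, -0.38, -0.31; C6 0.43, 0.55, 0.58; O2 -0.43, -0.38, -0.33; C9 0.41, 0.30, 0.12.

C7 is the methylene carbon, bonded in the reactant to the amide carbonyl carbon and to the ester oxygen, and drawn with a formal negative charge in the product; on the way to the transition state C7 has become more negative by 0.28 e: the largest such shift among the labelled atoms. C6 is the carbonyl carbon of the amide, which keeps its amino group and its carbonyl oxygen on both sides of the arrow; the largest shift toward positive charge among the labelled atoms on the way to the transition state is C6's: 0.12 e.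

Reactant end of the path, transition state, product end: in that order, the sum of the Wiberg orders of the changing bonds that end at one atom: C6 (C6-O2 and C6-C7): 0.94, 0.84, 0.97, the transition state's the lowest of the three.

For this migration of the carbamoyl group from the methylene carbon to the formyl oxygen the calculation finds an 86.4 kcal/mol barrier in electronic energy above the minimum at the reactant end of the path at ωB97M-V/def2-TZVP//B3LYP-D3(BJ)/def2-SVP in the gas phase.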